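Which bonds have to be made and broken in `C[B:5](C)[CH2:2]/[CH:7]=[CH:3]\C(F)(F)F>>C[B:5](C)[C@@H:3](C(F)(F)F)[CH:7]=[CH2:2]`? B5-C3 forms. B5-C2 breaks. The step drawn here, read from left to right, is a 1,3-borotropic shift of an allylboron compound.

Take the reactant first, as you have it drawn. What does boron carry? B5 bears three carbon substituents, two methyl groups and the methylene carbon C2, and it has no formal charge. Where is the double bond? It lies between C7 and C3, and a single bond joins C2 to C7, so one carbon, C7, stands between the atom that holds boron and the atom that receives it.

What sits at these three carbons? C2 bears two hydrogens besides its bonds to B5 and C7. C7 bears one hydrogen. C3 bears one hydrogen and the trifluoromethyl group. As drawn, C2 and the trifluoromethyl group stand on the same side of the C7-C3 double bond.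

Now, what else has to change once boron trades C2 for C3? Look at the carbon chain. C7-C3 drops to a single bond, and C2-C7 rises to a double bond. Which atoms take no part in these changes? The two methyl groups remain on B5, the trifluoromethyl group remains on C3, and every hydrogen remains on its carbon. Reactant and product are therefore isomers.

So what is new in the product? It has the bond B5-C3 and a double bond between C7 and C2, with C2 as a methylene end. C3 now bears four different groups: boron, hydrogen, the trifluoromethyl group and the vinyl group. It is a stereocentre, drawn with one definite configuration.

Both barriers count from the reactant at its lowest located minimum, at B3LYP-D3(BJ)/def2-SVP, with geometries and harmonic frequencies of that level, as an ideal gas at 298.15 K and 1 atm; in this class one molecule passes through the saddle point. From electronic to Gibbs free energy a barrier adds three changes: zero-point energy, thermal enthalpy, and entropy times minus the temperature. In electronic energy 18.2 kcal/mol, in free energy 22.9 kcal/mol: this reaction's correction comes to +4.7 kcal/mol. The entropy term alone comes to +4.4 kcal/mol: a single molecule keeps its translation and nearly all its rotation on the way to the saddle point. 131 reactions of the class are counted: their median correction is +2.8 kcal/mol, and four of five run from +1.4 kcal/mol to +4.1 kcal/mol; here it lies over that range. A margin of 1.4 kcal/mol around the electronic barrier plus 2.8 kcal/mol took in at least four in five of these reactions: keep it for a further reaction. Here: 21.0 kcal/mol by the sum, 22.9 kcal/mol by the calculation: 1.9 kcal/mol apart, outside the margin.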